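Start with the drawn structure, `N[O:4][C:2](=O)C[C:7](=O)[CH:3]=O`. C2 is an ester-type carbonyl carbon that carries O4, and O4 in turn bears an amino group. A methylene group links C2 to the ketone carbon C7, and C7 is bonded to the aldehyde carbon C3. The products are `O=[C:2]1C[C:7]1=O`, a three-membered carbon ring with two carbonyl groups, and `N[O:4][CH:3]=O`.

Reading one side against the other, two bonds break and two form. C2-O4 breaks and C7-C3 breaks. C2-C7 forms, which closes the small ring across the methylene group, and C3-O4 forms, which hands the aminooxy group to the formyl carbon. At the saddle point the reacting atoms C2, O4, C3 and C7 make up a ring of four atoms, in which the two carbonyl carbons trade partners.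

The saddle point and the minima on both sides of it were optimised at B3LYP-D3(BJ)/def2-SVP; every other level named below is a single point on those geometries. How high is the barrier for this swap, and how much does the number depend on the level that is asked? A word on conventions comes before any energy: barriers are counted from the minimum at the reactant end of the path; unless something else is named they are given in electronic energy, in the gas phase, at B3LYP-D3(BJ)/def2-SVP.

The shifts come ahead of the barriers. With the same basis set, going from B3LYP-D3(BJ)/def2-SVP to B3LYP/def2-SVP//B3LYP-D3(BJ)/def2-SVP, in electronic energy in the gas phase, moves the barrier, counted from the minimum at the reactant end of the path, by 0.8 kcal/mol, which counts as about the same. For the next level in line, going from B3LYP-D3(BJ)/def2-SVP to M06-2X/def2-TZVP//B3LYP-D3(BJ)/def2-SVP, in electronic energy in the gas phase, raises the barrier, counted from the minimum at the reactant end of the path, by 4.0 kcal/mol. For the remaining one, going from B3LYP-D3(BJ)/def2-SVP to ωB97M-V/def2-TZVP//B3LYP-D3(BJ)/def2-SVP, in electronic energy in the gas phase, raises the barrier, counted from the minimum at the reactant end of the path, by 3.6 kcal/mol.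

Now the barriers themselves, in that order of levels: on the geometries optimised at B3LYP-D3(BJ)/def2-SVP, the saddle point's and those of the minima on both sides, the barrier in electronic energy above the minimum at the reactant end of the path in the gas phase comes to 90.7 kcal/mol at B3LYP-D3(BJ)/def2-SVP, 91.5 kcal/mol at B3LYP/def2-SVP, 94.8 kcal/mol at M06-2X/def2-TZVP and 94.3 kcal/mol at ωB97M-V/def2-TZVP.

What does the exchange cost between the two ends of the path? At the geometry's own level the products come out with a 54.5 kcal/mol reaction energy in electronic energy between the minima at the two ends of the path at B3LYP-D3(BJ)/def2-SVP in the gas phase. The single points return a 52.8 kcal/mol reaction energy in electronic energy between the minima at the two ends of the path at B3LYP/def2-SVP//B3LYP-D3(BJ)/def2-SVP in the gas phase. Next stands a 54.1 kcal/mol reaction energy in electronic energy between the minima at the two ends of the path at M06-2X/def2-TZVP//B3LYP-D3(BJ)/def2-SVP in the gas phase. The list closes with a 54.7 kcal/mol reaction energy in electronic energy between the minima at the two ends of the path at ωB97M-V/def2-TZVP//B3LYP-D3(BJ)/def2-SVP in the gas phase.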